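`O=[S@@:8]1[CH2:4][C:9](F)=[CH:3][CH2:7][O:6]1`

Bonds to make and break here, by label: C4-S8, C7-O6, C4-C9, C3-C7, O6-S8 and C9-C3, in `O=[S@@:8]1[CH2:4][C:9](F)=[CH:3][CH2:7][O:6]1>>O=[S:8]=[O:6].F[C:9](=[CH2:4])[CH:3]=[CH2:7]`. The step drawn here, read from left to right, is a retro-hetero-Diels-Alder loss of sulfur dioxide from a sultine to a diene. Two bonds break, C4-S8 and C7-O6, and no two atoms that stand apart in the reactant end up bonded; every other change is a change of bond order. The reactant `O=[S@@:8]1[CH2:4][C:9](F)=[CH:3][CH2:7][O:6]1` is a six-membered ring, and going round it the atoms run S8, C4, C9, C3, C7, O6, back to S8. Sulfur and oxygen are neighbours in that ring, joined by O6-S8, a single bond as drawn. S8 also carries a further oxygen, unlabelled, doubly bonded and outside the ring. S8 is a stereocentre as drawn. C4 is a methylene carbon between S8 and C9. C9 bears the fluorine and holds the one carbon-carbon double bond of the ring, the one to C3. C3 bears a single hydrogen. C7 is a methylene carbon between C3 and O6. Both breaking bonds start at methylene carbons, one running to sulfur, the other to oxygen. The ring comes apart into two fragments: sulfur dioxide `O=[S:8]=[O:6]` and the open-chain diene `[CH2:7]=[CH:3][C:9](=[CH2:4])F`. In the sulfur dioxide O6-S8 rises to a double bond, beside the unlabelled oxygen, and the stereocentre is gone. In the diene C4-C9 rises to a double bond, C3-C7 rises to a double bond, and C9-C3 drops to a single bond, with C4 and C7 now terminal methylene carbons and the fluorine still on C9. Both barriers are electronic energies in the gas phase, counted from the reactant at its lowest located minimum, on geometries from B3LYP-D3(BJ)/def2-SVP. At B3LYP-D3(BJ)/def2-SVP this step's barrier is 19.7 kcal/mol, at B3LYP-D3(BJ)/def2-TZVP 15.1 kcal/mol: a move by -4.6 kcal/mol. In its class, 78 steps computed alike, the same change comes to -4.6 kcal/mol in the median and to between -5.3 kcal/mol and -3.2 kcal/mol in eight of ten: this step lies inside that span. The barrier at B3LYP-D3(BJ)/def2-SVP with the class's median added came within 1.4 kcal/mol of the barrier at B3LYP-D3(BJ)/def2-TZVP in eight of ten or more of these steps: allow for as much on a next step of the class. On this step itself 19.7 kcal/mol with the median added gives 15.1 kcal/mol, 0.0 kcal/mol from the 15.1 kcal/mol at B3LYP-D3(BJ)/def2-TZVP: within that allowance.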